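Two carbon-carbon bonds have to be made, and the drawn structures leave open which atoms they join. Start from `C/[N+:7]([CH2-:1])=[CH:2]\[C:6](C)=O`, where the methylene end C1 and the carbon C2, which bears the acetyl group, stand on either side of N7. Its partner is `C[C:4](CO)=[CH2:3]`, where a double bond links the methylene carbon C3 to C4, which bears a methyl and a hydroxymethyl group. One pairing is drawn in `C/[N+:7]([CH2-:1])=[CH:2]\[C:6](C)=O.C[C:4](CO)=[CH2:3]>>C[N:7]1[CH2:1][CH2:3][C@@:4](C)(CO)[C@H:2]1[C:6](C)=O`. There C2-C4 and C1-C3 form, and C4-C3 and C2-N7 drop to single bonds. The other pairing is drawn in `CC(=O)/[CH:2]=[N+:7](\C)[CH2-:1].C[C:4](CO)=[CH2:3]>>CC(=O)[C@H:2]1[N:7](C)[CH2:1][C@:4](C)(CO)[CH2:3]1`. There C2-C3 and C1-C4 form, and C3-C4 and C2-N7 drop to single bonds. No bond breaks in either. Each product holds a five-membered ring containing one nitrogen atom.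

The pairing that joins C2 to C4 places the two substituted carbons side by side in the ring, and its paths carry the name substituted carbons bonded. The pairing that joins C2 to C3 carries the name substituted carbons apart. Each pairing divides again by the shape of its transition state: endo when the methyl group on the alkene points to the side of the dipole's middle atom, exo when it points away from it. There are thus four paths from the same two molecules, and their products are `CC(=O)[C@H]1N(C)CC[C@@]1(C)CO` for exo substituted carbons bonded, `CC(=O)[C@@H]1C[C@@](C)(CO)CN1C` for endo substituted carbons apart, `CC(=O)[C@H]1C[C@@](C)(CO)CN1C` for exo substituted carbons apart and `CC(=O)[C@H]1N(C)CC[C@]1(C)CO` for endo substituted carbons bonded. Two questions stand open. How long are the new bonds at each saddle point? And how high is each barrier, and does any path stand clear of the others?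

Geometry comes in here. The optimised structure of one path has 2.66 Å for C2-C4 and 2.16 Å for C1-C3 at the transition state of the exo substituted carbons bonded path. Another, from the other pairing, has 2.44 Å for C2-C3 and 2.26 Å for C1-C4 at the transition state of the endo substituted carbons apart path. A further one, again from that pairing, shows 2.43 Å for C2-C3 and 2.28 Å for C1-C4 at the transition state of the exo substituted carbons apart path. The remaining path goes back to the original pairing, with 2.55 Å for C2-C4 and 2.21 Å for C1-C3 at the transition state of the endo substituted carbons bonded path.

For the energies, unless something else is named, barriers are counted from the separated molecules and given in electronic energy, in the gas phase, at ωB97M-V/def2-TZVP//B3LYP-D3(BJ)/def2-SVP. The path taken up at the start has a 4.3 kcal/mol barrier in electronic energy above the separated molecules at ωB97M-V/def2-TZVP//B3LYP-D3(BJ)/def2-SVP in the gas phase on the exo substituted carbons bonded path. Next comes a 5.5 kcal/mol barrier in electronic energy above the separated molecules at ωB97M-V/def2-TZVP//B3LYP-D3(BJ)/def2-SVP in the gas phase on the endo substituted carbons apart path. Beside these stands a 5.1 kcal/mol barrier in electronic energy above the separated molecules at ωB97M-V/def2-TZVP//B3LYP-D3(BJ)/def2-SVP in the gas phase on the exo substituted carbons apart path. The remaining path has a 4.9 kcal/mol barrier in electronic energy above the separated molecules at ωB97M-V/def2-TZVP//B3LYP-D3(BJ)/def2-SVP in the gas phase on the endo substituted carbons bonded path.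

Do the two bonded paths separate? The barrier in electronic energy above the separated molecules at ωB97M-V/def2-TZVP//B3LYP-D3(BJ)/def2-SVP in the gas phase of the exo substituted carbons bonded path and that of the endo substituted carbons bonded path lie 0.6 kcal/mol apart, which counts as about the same. The exo substituted carbons bonded path and the endo substituted carbons bonded path lie too close to name a winner. Now the two exo paths: the barrier in electronic energy above the separated molecules at ωB97M-V/def2-TZVP//B3LYP-D3(BJ)/def2-SVP in the gas phase of the exo substituted carbons bonded path and that of the exo substituted carbons apart path lie 0.8 kcal/mol apart, which counts as about the same. Across both the pairing and the shape, from the exo substituted carbons bonded path to the endo substituted carbons apart path the barrier in electronic energy above the separated molecules at ωB97M-V/def2-TZVP//B3LYP-D3(BJ)/def2-SVP in the gas phase goes up by 1.2 kcal/mol, from 4.3 kcal/mol to 5.5 kcal/mol. For the two paths still unpaired, the barrier in electronic energy above the separated molecules at ωB97M-V/def2-TZVP//B3LYP-D3(BJ)/def2-SVP in the gas phase on the endo substituted carbons bonded path, 4.9 kcal/mol, and that on the exo substituted carbons apart path, 5.1 kcal/mol, are about the same. The four barriers span a range of 1.2 kcal/mol between the lowest and the highest value of the barrier in electronic energy above the separated molecules at ωB97M-V/def2-TZVP//B3LYP-D3(BJ)/def2-SVP in the gas phase in the series.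

What sets the transition states apart? Progress along a bond needs a measure: by bond order is meant the Wiberg bond order in the IAO basis, by charge the IAO charge, at B3LYP-D3(BJ)/def2-SVP. Which of the two new bonds has come further on the exo substituted carbons bonded path? At the transition state of the exo substituted carbons bonded path, C1-C3 is further along than C2-C4. In lengths, C2-C4 at the transition state of the exo substituted carbons bonded path, 2.66 Å, is longer than C1-C3, 2.16 Å. And where on the path do the saddle points lie? The transition state is early in all four paths.

Where do the products lie relative to the separated molecules? In rising order of the reaction energy in electronic energy between the separate, relaxed molecules of the two sides at ωB97M-V/def2-TZVP//B3LYP-D3(BJ)/def2-SVP in the gas phase: the exo substituted carbons apart path, -64.1 kcal/mol; the exo substituted carbons bonded path, -62.0 kcal/mol, and the endo substituted carbons apart path, -61.9 kcal/mol, and the endo substituted carbons bonded path, -61.6 kcal/mol, about the same.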